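`Fc1ccc(/[CH:7]=[CH:5]/[CH2:3][B:4](Cl)Cl)cc1>>Fc1ccc([C@@H:7]([CH:5]=[CH2:3])[B:4](Cl)Cl)cc1` is the 4-fluorophenyl member and `C[Si](C)(C)/[CH:7]=[CH:5]/[CH2:3][B:4](Cl)Cl>>C[Si](C)(C)[C@H:7]([CH:5]=[CH2:3])[B:4](Cl)Cl` is the trimethylsilyl member. Each of the two reactions drawn here, read from left to right, is a 1,3-borotropic shift of an allylboron compound.

One group is swapped between the two starting materials: the group on C7, which is an aromatic ring in the 4-fluorophenyl member and a silicon atom carrying three methyl groups in the trimethylsilyl member. The rest of the skeleton stays as it is. Each molecule is an allyl chain with boron at one end: C3 is a methylene carbon bonded to B4, the boron also carries two chlorines, and C5 and C7 are joined by a double bond drawn trans. In the 4-fluorophenyl member, one ring carbon is bonded to C7 and the fluorine stands para to it. In the trimethylsilyl member, C7 is bonded directly to silicon. In both reactions, B4-C7 forms and B4-C3 breaks. In the same step, C5-C7 drops to a single bond and C3-C5 rises to a double bond. The swapped group sits directly on C7, the atom that gains the bond to boron. In each product, C7 is drawn as a stereocentre carrying the swapped group, the dichloroboron unit, one hydrogen and a vinyl group made of C5 and the methylene end C3.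

Two barriers that lie 1.0 kcal/mol or less apart count as too close to call; the zero of both barriers is the reactant at its lowest located minimum; every barrier below is an electronic energy in the gas phase; the geometries come from B3LYP-D3(BJ)/def2-SVP for both levels. The 4-fluorophenyl member comes to a barrier of 28.6 kcal/mol at B3LYP/def2-SVP, the trimethylsilyl member to one of 24.7 kcal/mol; between the two lies a gap of 3.9 kcal/mol, the trimethylsilyl member being the lower. The barriers at B3LYP-D3(BJ)/def2-SVP are 26.1 kcal/mol for the 4-fluorophenyl member and 21.2 kcal/mol for the trimethylsilyl member; the trimethylsilyl member's is the lower by 4.9 kcal/mol. The barriers move by -2.5 kcal/mol for the 4-fluorophenyl member and by -3.5 kcal/mol for the trimethylsilyl member between B3LYP/def2-SVP and B3LYP-D3(BJ)/def2-SVP; the trimethylsilyl member's barrier less the 4-fluorophenyl member's makes a gap of -3.9 kcal/mol before the change and of -4.9 kcal/mol after, a move of 1.0 kcal/mol. With 90 pairs of 91 reactions of this class counted, a barrier's move has a median size of 2.5 kcal/mol, a gap's move one of 0.8 kcal/mol, and eight of ten gaps move by no more than 1.1 kcal/mol; where the gap is called at B3LYP/def2-SVP, in 57 pairs, the order holds at B3LYP-D3(BJ)/def2-SVP in 52, turns in none and is too close to call in 5; this pair is among those counted. When a further pair of the class is taken up, the estimate of the gap at B3LYP-D3(BJ)/def2-SVP is the gap at B3LYP/def2-SVP, to within 1.1 kcal/mol in eight cases of ten; against a gap's 0.8 kcal/mol, a barrier's own median move is 2.5 kcal/mol: twice as much or more; none of these numbers says how accurate either level is. For this pair the gap's move is 1.0 kcal/mol: within the 1.1 kcal/mol of eight in ten; the order of the two holds, with the trimethylsilyl member the lower at B3LYP/def2-SVP as at B3LYP-D3(BJ)/def2-SVP.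

How often such an estimate holds was counted on some computed cases of the class; for further cases it may hold less often.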